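At the reactant end of the path stand two separate molecules, and the step as drawn, with labels on the reacting atoms, is `COC(=O)[c:2]1c(=O)o[cH:1][cH:4][cH:5]1.CC(=O)O[CH:6]=[CH2:8]>>COC(=O)[C@:2]12C(=O)O[C@H:1]([CH:4]=[CH:5]1)[CH2:8][C@@H:6]2OC(C)=O`. As drawn, from left to right, this step is a Diels-Alder reaction of a 2-pyrone with an alkene.

The ring partner is a six-membered ring with one oxygen atom in it and a carbonyl group next to that oxygen. Going round from the oxygen on its other side, the labels run C1, C4, C5, C2, and C2 is bonded to the carbonyl carbon, which closes the ring. C2 also carries the methyl ester group. C1 carries a hydrogen and is bonded to the ring oxygen. In the alkene partner, C6 carries the acetoxy group and C8 is the methylene end.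

The product side shows which bonds must change. Two bonds form, C2-C6 and C1-C8. C2 and C1 are the bridgehead atoms of the product, linked by three bridges of two atoms each: C5 and C4, C6 and C8, and the ring carbonyl carbon with the ring oxygen. C5-C4 rises to a double bond. C2-C5 drops to a single bond, C4-C1 drops to a single bond, and C6-C8 drops to a single bond. C2 with its methyl ester group and C6 with its acetoxy group are neighbours in the product.

Two conventions hold for all that comes. Here, barriers are counted from the complex of the two partners; unless something else is named they are given in electronic energy, in the gas phase, at B3LYP-D3(BJ)/def2-SVP. Also, the charges are IAO charges and the bond orders are of Wiberg's kind, in the IAO basis.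

The atoms to watch are C2 and C6 on one side, C1 and C8 on the other. In the calculation, at 1% of the stretch of the path in which the bonds change the electronic energy at B3LYP-D3(BJ)/def2-SVP in the gas phase is 8.7 kcal/mol above the complex of the two partners, with C2-C6 at 2.78 Å (bond order 0.04), C1-C8 at 2.54 Å (0.07).

How high does the path climb above the complex of the two partners? The calculation puts the climb at a 21.3 kcal/mol barrier in electronic energy above the complex of the two partners at B3LYP-D3(BJ)/def2-SVP in the gas phase. Beside it stands a 23.9 kcal/mol barrier in electronic energy above the complex of the two partners at ωB97M-V/def2-TZVP//B3LYP-D3(BJ)/def2-SVP in the gas phase.

Where does the transition state lie? The transition state lies at 40% of the stretch of the path in which the bonds change.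

How far have the two forming bonds come there? The two forming bonds have made 39% of their change in bond order at the transition state, on average: by that measure (under 40% early, over 60% late) it is early; where it lies on the way, in per cent of the stretch, is another measure.

Which of the two new bonds has come further at that point? At the transition state, C2-C6 is less advanced than C1-C8.

Do C2-C6 and C1-C8 change together or one after the other? Along the path C1-C8 changes before C2-C6. The path runs in one stage.

At which points of the stretch does each bond reach the midpoint of its change? C1-C8 is half changed at 40% of the stretch of the path in which the bonds change, and C2-C6 is half changed at 62% of that stretch.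

Now the same two bonds again, C2-C6 and C1-C8. In the computed path, at 76% of the stretch of the path in which the bonds change the electronic energy at B3LYP-D3(BJ)/def2-SVP in the gas phase is 6.0 kcal/mol above the complex of the two partners, with C2-C6 at 2.11 Å (bond order 0.61), C1-C8 at 1.58 Å (0.92). The point at 76% of that stretch is not the path's end: its energy stands 20.9 kcal/mol above the minimum at the product end of the path. The calculation gives a -14.9 kcal/mol reaction energy in electronic energy between the minima at the two ends of the path at B3LYP-D3(BJ)/def2-SVP in the gas phase. On the same geometries the more reliable ωB97M-V/def2-TZVP gives this step a reaction energy of -23.1 kcal/mol.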